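Notes to self on `Br[C:3]([CH:6]=[CH2:8])=[CH2:5].O=C1CC[CH:1]=[C:4]1Br>>O=C1CC[C@@H:1]2[CH2:8][CH:6]=[C:3](Br)[CH2:5][C@:4]12Br`. Start with what sits around the reacting atoms. The diene `[CH2:8]=[CH:6][C:3](=[CH2:5])Br` has a bromine on the inner carbon C3, while its ends C5 and C8 are plain methylene groups. The ring partner `O=C1CC[CH:1]=[C:4]1Br` is a five-membered ring. Its C4 bears a bromine and is bonded to the carbonyl carbon, and C1 is bonded to a ring methylene. C8-C1 forms and C5-C4 forms, so a new six-membered ring gets fused onto the old ring. C6-C3 rises to a double bond, while C3-C5, C6-C8 and C1-C4 drop to single bonds. In the product C4 has four non-hydrogen neighbours, bromine among them. The transition state has a ring of six reacting atoms and is endo.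

Before any numbers, the blind guess. The forecaster reasoned that the ketone next to the double bond should make the ring partner receptive to the diene. It expected the bromine on C4 to be the complication, since the new carbon would end up fully substituted and the two bromines would come near each other. The forecaster thought the bromine on C3 would slow the diene slightly. The barrier was expected to lie above that of an unsubstituted parent pair. For the energy of reaction, the forecaster argued that trading two pi bonds for two sigma bonds should release energy, trimmed by the packed centre and by the conjugation that the enone would give up.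

Convention for everything below: barriers are counted from the separated molecules; unless something else is named they are given in electronic energy, in the gas phase, at ωB97M-V/def2-TZVP//B3LYP-D3(BJ)/def2-SVP. For the saddle point I get a 19.5 kcal/mol barrier in electronic energy above the separated molecules at ωB97M-V/def2-TZVP//B3LYP-D3(BJ)/def2-SVP in the gas phase. On the height: the blind forecast of 22.0 kcal/mol for the barrier in electronic energy above the separated molecules at ωB97M-V/def2-TZVP//B3LYP-D3(BJ)/def2-SVP in the gas phase lies 2.5 kcal/mol over the calculated value. The products come out at a -45.2 kcal/mol reaction energy in electronic energy between the separate, relaxed molecules of the two sides at ωB97M-V/def2-TZVP//B3LYP-D3(BJ)/def2-SVP in the gas phase. The blind forecast of -30.0 kcal/mol for the reaction energy in electronic energy between the separate, relaxed molecules of the two sides at ωB97M-V/def2-TZVP//B3LYP-D3(BJ)/def2-SVP in the gas phase lies 15.2 kcal/mol over the calculated value.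

Now the kinds of energy, same saddle point. With vibrations included, going from electronic energy to electronic energy with zero-point energy at B3LYP-D3(BJ)/def2-SVP in the gas phase raises the barrier, counted from the separated molecules, by 1.7 kcal/mol. The thermal step gives a 20.6 kcal/mol barrier in enthalpy above the separated molecules at ωB97M-V/def2-TZVP//B3LYP-D3(BJ)/def2-SVP in the gas phase. Then comes a 35.2 kcal/mol barrier in free energy (harmonic, 1 atm) above the separated molecules at ωB97M-V/def2-TZVP//B3LYP-D3(BJ)/def2-SVP in the gas phase. Treating the soft vibrations differently yields a 35.8 kcal/mol barrier in free energy (low modes after Grimme, 1 atm) above the separated molecules at ωB97M-V/def2-TZVP//B3LYP-D3(BJ)/def2-SVP in the gas phase. The standard state for dissolved species is a fixed concentration of one mole per litre in place of a fixed gas pressure. Quoted that way, the calculation has a 33.3 kcal/mol barrier in free energy (harmonic, 1 M) above the separated molecules at ωB97M-V/def2-TZVP//B3LYP-D3(BJ)/def2-SVP in the gas phase.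

Finally the levels: keeping the structures of the saddle point and of the minima on both sides as B3LYP-D3(BJ)/def2-SVP gave them, the barrier in electronic energy above the separated molecules in the gas phase is 12.0 kcal/mol at B3LYP-D3(BJ)/def2-SVP, 12.1 kcal/mol at B3LYP-D3(BJ)/6-31G(d), 16.3 kcal/mol at ωB97X-D/def2-SVP, 20.5 kcal/mol at ωB97X-D/def2-TZVP and 19.5 kcal/mol at ωB97M-V/def2-TZVP. Against the level of the geometries, set against B3LYP-D3(BJ)/def2-SVP, ωB97X-D/def2-SVP//B3LYP-D3(BJ)/def2-SVP raises the barrier, counted from the separated molecules, by 4.2 kcal/mol, both in electronic energy in the gas phase. With the other basis, set against B3LYP-D3(BJ)/def2-SVP, ωB97X-D/def2-TZVP//B3LYP-D3(BJ)/def2-SVP raises the barrier, counted from the separated molecules, by 8.4 kcal/mol, both in electronic energy in the gas phase.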